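In `CO[C@@H:3]1[CH:5]=[N:9][CH2:7]1>>CO/[CH:3]=[CH:5]/[N:9]=[CH2:7]`, the methoxy group sits on C3, a ring carbon that also carries one hydrogen and is bonded to both C5 and C7. Next to it stands C5, a carbon with one hydrogen and a double bond to N9, while C7 is the methylene carbon of the four-membered ring, joined to N9 and to C3. As drawn, from left to right, this step is a four-electron ring opening of a 1-azetine. Read from the two drawings, C3-C7 breaks, C3-C5 rises to a double bond, N9-C7 rises to a double bond, and C5-N9 drops to a single bond. The methoxy group stays on C3 as drawn, and the open chain ends in a methylene group at C7.

The saddle point of this step and the minima on both sides were optimised at B3LYP-D3(BJ)/def2-SVP in the gas phase; every other level named below is a single point on those geometries. How high is the barrier at the level of the geometries? What do the other levels give for the same saddle point, and how far does each stand from that first value?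

Unless something else is named, an energy here is an electronic energy at B3LYP-D3(BJ)/def2-SVP in the gas phase, and a barrier is counted from the reactant at its lowest located minimum. For the saddle point itself, the calculation finds a barrier in electronic energy above the reactant at its lowest located minimum at B3LYP-D3(BJ)/def2-SVP in the gas phase that comes to 24.8 kcal/mol. With the dispersion term left off, the same geometries show a barrier in electronic energy above the reactant at its lowest located minimum at B3LYP/def2-SVP//B3LYP-D3(BJ)/def2-SVP in the gas phase that comes to 25.2 kcal/mol. Keeping the dispersion term and changing the basis set, the next level on those geometries shows a barrier in electronic energy above the reactant at its lowest located minimum at B3LYP-D3(BJ)/6-31G(d)//B3LYP-D3(BJ)/def2-SVP in the gas phase that comes to 25.7 kcal/mol. The last level on the same geometries yields a barrier in electronic energy above the reactant at its lowest located minimum at M06-2X/6-31G(d)//B3LYP-D3(BJ)/def2-SVP in the gas phase that comes to 29.2 kcal/mol.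

How do the two ends of the step stand to each other? The optimised minima carry a -15.6 kcal/mol reaction energy in electronic energy between the separate, relaxed molecules of the two sides at B3LYP-D3(BJ)/def2-SVP in the gas phase. With the dispersion term left off, the same geometries have a -15.7 kcal/mol reaction energy in electronic energy between the separate, relaxed molecules of the two sides at B3LYP/def2-SVP//B3LYP-D3(BJ)/def2-SVP in the gas phase. On the second basis set the calculation returns a -13.4 kcal/mol reaction energy in electronic energy between the separate, relaxed molecules of the two sides at B3LYP-D3(BJ)/6-31G(d)//B3LYP-D3(BJ)/def2-SVP in the gas phase. The last level on those geometries closes this series with a -9.9 kcal/mol reaction energy in electronic energy between the separate, relaxed molecules of the two sides at M06-2X/6-31G(d)//B3LYP-D3(BJ)/def2-SVP in the gas phase.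

Back to the barrier, and to the distance of each level from the level of the geometries. The dispersion term comes up for review here: at B3LYP-D3(BJ)/def2-SVP, in electronic energy, the D3(BJ) dispersion term moves the barrier, counted from the reactant at its lowest located minimum, by 0.4 kcal/mol, which counts as about the same. Turning to the second basis set, set against B3LYP-D3(BJ)/def2-SVP, B3LYP-D3(BJ)/6-31G(d)//B3LYP-D3(BJ)/def2-SVP moves the barrier, counted from the reactant at its lowest located minimum, by 0.8 kcal/mol, which counts as about the same, both in electronic energy in the gas phase. For the last level, set against B3LYP-D3(BJ)/def2-SVP, M06-2X/6-31G(d)//B3LYP-D3(BJ)/def2-SVP raises the barrier, counted from the reactant at its lowest located minimum, by 4.3 kcal/mol, both in electronic energy in the gas phase.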